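`C=[C:8](O)[CH2:3][C@:2](C)(N)[OH:1]`

Bonds C8-O1, C3-C8 and C2-O1 are the ones to make and break in `C=[C:8](O)[CH2:3][C@:2](C)(N)[OH:1]>>C[C:2](N)=[CH2:3].C=[C:8](O)[OH:1]`. This step is classed by the bonds that change in it: a carbon-oxygen bond forms, a carbon-carbon bond breaks, a carbon-oxygen bond breaks and a carbon-carbon single bond becomes a double bond; the other members are steps that start from one molecule, taken from two public data sets and computed anew, that share this pattern. In the steps of one class the same bonds change and the same ones share an atom; the members have at most 10 non-hydrogen atoms.

What is the reactant? It is one open chain with a hydroxyl group and an amino group on the same carbon. That carbon, C2, carries a methyl group, the amino group and the hydroxyl oxygen O1, and it is a stereocentre as drawn. Its fourth bond goes to the methylene carbon C3. C3 is joined to C8, an enol carbon with a hydroxyl group of its own and a double bond to a terminal methylene.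

Where do the reacting atoms meet? O1 stands on C2 and C8 stands on C3, so the new bond C8-O1 joins two atoms that are three bonds apart in the chain. At the saddle point O1, C2, C3 and C8 form a ring of four atoms.

What comes apart, and what comes out? C3-C8 breaks, C2-O1 breaks and C2-C3 rises to a double bond, which gives two molecules. One is the enamine `[CH2:3]=[C:2](C)N`, in which C3 is now a terminal methylene on C2. The other is the ene-diol `C=[C:8](O)[OH:1]`, in which C8 bears two hydroxyl groups, O1 being the new one.

Electronic energies in the gas phase, barriers from the minimum at the reactant end of the path; both levels on geometries from B3LYP-D3(BJ)/def2-SVP. At B3LYP/def2-SVP this step's barrier is 70.2 kcal/mol, at B3LYP-D3(BJ)/def2-SVP 70.3 kcal/mol: a move by +0.1 kcal/mol. Among the 343 steps of its class computed alike the median move is -0.1 kcal/mol; between -0.8 kcal/mol and +0.4 kcal/mol lie eight of ten: this step lies inside that span. A small median move, -0.1 kcal/mol: the allowance is what to mind; the barrier at B3LYP-D3(BJ)/def2-SVP of a next step computed alike is estimated by its barrier at B3LYP/def2-SVP with the class's median added, give or take 0.7 kcal/mol: the sum lay that near in eight of ten or more of the steps counted. With nothing added this step's barriers at B3LYP/def2-SVP and at B3LYP-D3(BJ)/def2-SVP lie 0.1 kcal/mol apart; once the median is added the distance is 0.2 kcal/mol (the sum: 70.1 kcal/mol): within the allowance; on this step the median added makes the miss larger, not smaller. The 343 steps counted include this step.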